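Look at which groups sit on the reacting atoms as you read this reaction: `C/[N:5]=[CH:8]/[C:6]([N+](=O)[O-])=[C:3](/C)[CH3:1]>>C[NH:5]/[CH:8]=[C:6](/[N+](=O)[O-])[C:3](C)=[CH2:1]`.

The step drawn here, read from left to right, is a [1,5] sigmatropic shift of hydrogen from a methyl group, cis to the imine carbon and facing the lone pair of nitrogen, to the nitrogen of a 1-azadiene, giving a dienamine.

What stands on the left, in `C/N=C/C(=C(C)C)[N+](=O)[O-]`? An azadiene, and N5 is its nitrogen end, bearing a methyl group. At the other end of the chain you meet C3, which carries two methyl groups. C1 is the carbon of one of these, and H1 is one of the three hydrogens on C1. What lies between N5 and C3? C8, which bears one hydrogen, and then C6, which bears the nitro group.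

What stands on the right, in `[CH2:1]=[C:3](C)/[C:6](=[CH:8]\[NH:5]C)[N+](=O)[O-]`? A dienamine: N5 now holds the former H1, and C1 is a methylene end with two hydrogens. Which bonds are new on the product side, and which are gone? The N5-H1 bond forms, and the C1-H1 bond breaks. What happens to the bonds in between? C1-C3 rises to a double bond and C6-C8 rises to a double bond. C3-C6 drops to a single bond and C8-N5 drops to a single bond.

The class is one in which one molecule becomes another; both reaction energies are taken between the reactant and the product, each at its lowest located minimum, the reactant side's energy being taken off the product side's; everything here is at B3LYP-D3(BJ)/def2-SVP in the gas phase, the geometries and harmonic frequencies too; 298.15 K, every species an ideal gas at 1 atm. For this step the calculation gives a reaction energy of -4.5 kcal/mol in electronic energy and of -3.3 kcal/mol in free energy: its correction is +1.2 kcal/mol. The entropy term alone comes to +0.4 kcal/mol: as many molecules leave as entered, and what changes is mostly vibration; the rest of the correction, +0.8 kcal/mol, is zero-point energy and thermal enthalpy. Class aside, over 14,077 computed steps in which one molecule becomes another, none larger than 26 non-hydrogen atoms, 0.0 kcal/mol is the median correction, and from -1.7 kcal/mol to +2.8 kcal/mol lie four in five; where no class is known, nothing is added to the electronic reaction energy; keep a margin of 2.8 kcal/mol. +1.2 kcal/mol is the median correction of 71 counted steps of this one class; four in five of them lie from +0.7 kcal/mol to +2.0 kcal/mol; this step's own correction lies inside that range. On a further step of the class the estimate of the reaction energy in free energy is its electronic reaction energy plus 1.2 kcal/mol, give or take 0.8 kcal/mol, that range's farthest reach from its median; the two margins come from how far the corrections scatter; the error of the level itself is in neither. Here the rule by the count of molecules leaves -4.5 kcal/mol as it stands, and the calculation gives -3.3 kcal/mol: a gap of 1.2 kcal/mol, inside that rule's margin of 2.8 kcal/mol. The class's rule on this step: -4.5 kcal/mol plus 1.2 kcal/mol gives -3.3 kcal/mol, which is the computed value to the tenth; on this step the class's rule is the closer of the two.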